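The diene `C[C:6]1=[CH:9][CH:5]=[CH:2]C1` is a ring of five carbons. A methyl group sits on C6 at one end of the diene, the other end, C2, bears a hydrogen, and a ring methylene links C6 and C2. The dienophile `O=C[C:1](Br)=[CH2:7]` has a bromine and an aldehyde group on the same alkene carbon, C1, and its other alkene carbon, C7, is a methylene end. Two bonds form on every path. The ortho pairing joins C6 to C1 and C2 to C7, as in the exo ortho reaction `C[C:6]1=[CH:9][CH:5]=[CH:2]C1.O=C[C:1](Br)=[CH2:7]>>C[C@:6]12C[C@H:2]([CH:5]=[CH:9]1)[CH2:7][C@@:1]2(Br)C=O`, and the meta pairing joins C6 to C7 and C2 to C1. Each pairing has an endo and an exo form, and these are the four paths. On each of them C9-C5 rises to a double bond, C6-C9 drops to a single bond, C5-C2 drops to a single bond and the alkene bond between C1 and C7 drops to a single bond.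

The forecaster reasoned that the methyl group on C6 would push electron density toward C2. Orbital matching alone would then pair C2 with C7 in the ortho arrangement. The forecaster argued that the ortho arrangement would also create adjacent quaternary centres at C6 and C1 at a heavy price. The forecaster expected that the meta pairing would relieve this by bonding C6 to the small C7 methylene, and it expected that this relief would outweigh the orbital preference. The forecaster judged that both meta paths would have barriers below both ortho paths. The forecaster thought that the exo form would let the substituents spread out, and that each exo path would have a barrier below its endo partner. What follows is electronic energy at ωB97M-V/def2-TZVP on geometries from B3LYP-D3(BJ)/def2-SVP in the gas phase wherever nothing else is named, with each barrier counted from the separated molecules. On the order of the four paths, the blind forecast that the barriers would rise in the order the exo meta path, the endo meta path, the exo ortho path and the endo ortho path does not hold: in rising order of the barrier in electronic energy above the separated molecules at ωB97M-V/def2-TZVP//B3LYP-D3(BJ)/def2-SVP in the gas phase: the endo ortho path, 8.7 kcal/mol, and the exo ortho path, 9.0 kcal/mol, about the same; the exo meta path, 10.5 kcal/mol, and the endo meta path, 10.9 kcal/mol, about the same.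

At each transition state the reacting atoms form a ring of six atoms, and the aldehyde carbonyl group is s-cis to the reacting C1-C7 double bond. For these structures, by bond order is meant the Wiberg bond order in the IAO basis, by charge the IAO charge, at B3LYP-D3(BJ)/def2-SVP. How far have the two new bonds come on each path? C6-C1 stands at 13% of its change in bond order at the transition state of the exo ortho path, while C2-C7 stands at 50% of its change in bond order. The meta pairing joins other atoms: C6-C7 stands at 50% of its change in bond order at the transition state of the endo meta path, while C2-C1 stands at 21% of its change in bond order. The endo form of the ortho pairing makes the same new bonds: C6-C1 stands at 11% of its change in bond order at the transition state of the endo ortho path, while C2-C7 stands at 49% of its change in bond order. The exo meta path pairs C6 with C7 again: C6-C7 stands at 50% of its change in bond order at the transition state of the exo meta path, while C2-C1 stands at 20% of its change in bond order.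

The endo ortho path and the exo ortho path lie too close to name a winner. In the calculation, the barrier in electronic energy above the separated molecules at ωB97M-V/def2-TZVP//B3LYP-D3(BJ)/def2-SVP in the gas phase of the exo ortho path and that of the endo ortho path lie 0.3 kcal/mol apart, which counts as about the same. For the meta pairing, the barrier in electronic energy above the separated molecules at ωB97M-V/def2-TZVP//B3LYP-D3(BJ)/def2-SVP in the gas phase of the endo meta path lies 2.2 kcal/mol above that of the endo ortho path. Its exo form stands beside that: the barrier in electronic energy above the separated molecules at ωB97M-V/def2-TZVP//B3LYP-D3(BJ)/def2-SVP in the gas phase of the exo meta path lies 1.8 kcal/mol above that of the endo ortho path. The series as a whole shows a range of 2.2 kcal/mol between the lowest and the highest value of the barrier in electronic energy above the separated molecules at ωB97M-V/def2-TZVP//B3LYP-D3(BJ)/def2-SVP in the gas phase in the series.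

What do the four transition states look like side by side? The transition state is early in all four paths. Within the ortho pairing, at the transition state of the exo ortho path, C6-C1 is less advanced than C2-C7, and at the transition state of the endo ortho path, C6-C1 is less advanced than C2-C7. Within the meta pairing, at the transition state of the endo meta path, C2-C1 is less advanced than C6-C7, and at the transition state of the exo meta path, C6-C7 is further along than C2-C1.

The charges on the two alkene carbons of the dienophile come next. The exo ortho path shows a charge of -0.16 e on C1 at the transition state of the exo ortho path and a charge of -0.23 e on C7. The endo meta path shows a charge of -0.24 e on C7 at the transition state of the endo meta path and a charge of -0.15 e on C1. The endo ortho path shows a charge of -0.17 e on C1 at the transition state of the endo ortho path and a charge of -0.23 e on C7. The exo meta path shows a charge of -0.24 e on C7 at the transition state of the exo meta path and a charge of -0.14 e on C1.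

Now the reaction energies. In rising order of the reaction energy in electronic energy between the separate, relaxed molecules of the two sides at ωB97M-V/def2-TZVP//B3LYP-D3(BJ)/def2-SVP in the gas phase: the endo meta path, -31.8 kcal/mol, and the exo meta path, -31.8 kcal/mol, and the exo ortho path, -31.6 kcal/mol, and the endo ortho path, -31.2 kcal/mol, about the same.

The calculation also yields a second set of barriers. It begins with a barrier of 1.0 kcal/mol in electronic energy above the separated molecules at B3LYP-D3(BJ)/def2-SVP in the gas phase on the exo ortho path. Beside it stands a barrier of 4.8 kcal/mol in electronic energy above the separated molecules at B3LYP-D3(BJ)/def2-SVP in the gas phase on the endo meta path. Then comes a barrier of 0.9 kcal/mol in electronic energy above the separated molecules at B3LYP-D3(BJ)/def2-SVP in the gas phase on the endo ortho path. The set is completed by a barrier of 3.9 kcal/mol in electronic energy above the separated molecules at B3LYP-D3(BJ)/def2-SVP in the gas phase on the exo meta path.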